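`[CH:1]#[N+:7][O-:3].N#CC[N:8]=[CH2:6]>>N#CC[N:8]1[CH:1]=[N:7][O:3][CH2:6]1`

`Cl[C:1]#[N+:7][O-:3].N#CC[N:8]=[CH2:6]>>N#CC[N:8]1[C:1](Cl)=[N:7][O:3][CH2:6]1`

One class holds both reactions shown: taken from left to right as drawn, either one is a 1,3-dipolar cycloaddition of a nitrile oxide to an imine.

The hydrogen member and the chloro member have one imine in common on the left-hand side: the methylene carbon C6 is double-bonded to N8, and N8 carries a cyanomethyl group. Beside it stands a nitrile oxide, a chain of C1, N7 and O3 with a C1-N7 triple bond, a positive formal charge on N7 and a negative one on O3. The right-hand side of each reaction is one molecule with a five-membered ring of N8, C1, N7, O3 and C6. This ring holds two bonds that the left-hand side lacks, C1-N8 and O3-C6. The C1-N7 triple bond is now a double bond, N8-C6 drops to a single bond, and the formal charges are gone. The one changed group sits on C1, an atom whose bonds change, on each side: a hydrogen atom in the hydrogen member, a chlorine atom in the chloro member.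

Right-hand side less left-hand side, taken between the separate, relaxed molecules of the two sides: that is either member's reaction energy; which member has the lower, that is the more negative, reaction energy is said only for differences above 1.0 kcal/mol; the structures of reactants and products were optimised once, at B3LYP-D3(BJ)/def2-SVP, and both levels use them; the four reaction energies are electronic energies, computed for the gas phase. At B3LYP-D3(BJ)/def2-SVP the hydrogen member shows a reaction energy of -40.0 kcal/mol, the chloro member one of -47.6 kcal/mol: the chloro member is lower in reaction energy by 7.6 kcal/mol. At B3LYP-D3(BJ)/def2-TZVP, -35.8 kcal/mol is computed as the reaction energy of the hydrogen member, -42.7 kcal/mol as that of the chloro member; the two differ by 6.9 kcal/mol, with the chloro member the lower. The chloro member's reaction energy less the hydrogen member's equals the energy of an exchange on paper, in which the chloro member's reaction runs forwards and the hydrogen member's backwards. The hydrogen member's reaction energy shifts by +4.2 kcal/mol between B3LYP-D3(BJ)/def2-SVP and B3LYP-D3(BJ)/def2-TZVP; the chloro member's shifts by +4.9 kcal/mol; the difference between the two changes by 0.7 kcal/mol, from -7.6 kcal/mol to -6.9 kcal/mol. In this class, where 81 pairs of 67 reactions are counted, the median shift of a reaction energy is 5.4 kcal/mol in size, the median change of a difference 0.6 kcal/mol; eight in ten differences change by 1.3 kcal/mol or less; a lower member can be named at B3LYP-D3(BJ)/def2-SVP in 67 pairs: at B3LYP-D3(BJ)/def2-TZVP the same member is lower in 59, the other in none, and the call is too close in 8; this pair is one of the pairs counted for the class. For one more pair from the class, take the difference as it stands at B3LYP-D3(BJ)/def2-SVP and use that value at B3LYP-D3(BJ)/def2-TZVP: eight pairs out of ten stay within 1.3 kcal/mol; the lower member stays the lower in 59 of 67 pairs that can be ranked; a difference changes by 0.6 kcal/mol in the median, a reaction energy on its own shifts by 5.4 kcal/mol: at least twice as much; the counts compare one setting with the other and give no verdict on either level. Held against that rule, this pair's difference changes by 0.7 kcal/mol, within the rule's 1.3 kcal/mol; and the chloro member keeps the lower reaction energy from B3LYP-D3(BJ)/def2-SVP to B3LYP-D3(BJ)/def2-TZVP.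

How often such an estimate holds was counted on some computed cases of the class; for further cases it may hold less often.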